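The bonds that have to change in `[H]/N=[C:6](/C(=O)N(C)C)[O:1][CH3:8]>>[O:1]=[CH2:8].[H]/N=[CH:6]/C(=O)N(C)C` are C6-H8, C8-H8, C6-O1 and C8-O1. A carbon-hydrogen bond forms, a carbon-hydrogen bond breaks, a carbon-oxygen bond breaks and a carbon-oxygen single bond becomes a double bond: this step and the other members of its class, steps that start from one molecule, taken from two public data sets and computed anew, share this pattern of bonds. The class takes in which changing bonds share an atom and leaves out all else in a structure; in size the members go up to 9 non-hydrogen atoms. The starting material has three groups on C6: a double bond to an imine nitrogen that bears one hydrogen, a methoxy group attached through O1, and the carbonyl carbon of a dimethylamide group. In the methoxy group O1 is joined to C8, and C8 bears three hydrogens, one of them named H8. C6 and C8 are not bonded to each other: O1 is the only link between them. H8 is the hydrogen that changes carbon. C8-H8 breaks and C6-H8 forms, which hands H8 from the methyl carbon across to C6. C6-O1 breaks as well, and C8-O1 rises to a double bond. At the saddle point the reacting atoms form a ring of four atoms, running C6, O1, C8, H8 and back to C6. One molecule goes in and two come out. One is formaldehyde, with O1 double-bonded to C8 and two hydrogens left on C8. The other is an imine in which C6 now bears the former H8 where the methoxy group stood. Nothing on either side of the arrow carries a formal charge. Geometries from B3LYP-D3(BJ)/def2-SVP; on them electronic energies in the gas phase, barriers from the minimum at the reactant end of the path. At B3LYP-D3(BJ)/def2-SVP this step's barrier is 82.3 kcal/mol, at ωB97M-V/def2-TZVP 84.4 kcal/mol: a move by +2.1 kcal/mol. For that change the class's median is +2.5 kcal/mol over 64 steps computed alike; eight of ten lie between +1.3 kcal/mol and +4.9 kcal/mol; this step lies inside that span. Take the barrier at B3LYP-D3(BJ)/def2-SVP of a next step computed alike and add the median of its class; the barrier at ωB97M-V/def2-TZVP should lie within 2.4 kcal/mol of that: in the class itself that held for eight of ten or more of the steps. Left as it stands, this step's 82.3 kcal/mol at B3LYP-D3(BJ)/def2-SVP lies 2.1 kcal/mol from its barrier at ωB97M-V/def2-TZVP; the class's median added gives a sum of 84.8 kcal/mol, 0.4 kcal/mol away: within the allowance. This step belongs to the 64 steps counted.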